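Seeing `C[C:9](C)=[S+:1][O-:6].c1coc([C:7]#[CH:4])n1>>C[C:9]1(C)[S:1][O:6][CH:4]=[C:7]1c1ncco1`, the forecaster thought of the negatively charged oxygen O6 reaching for the unsubstituted alkyne carbon C4. As drawn, from left to right, this step is a 1,3-dipolar cycloaddition of a sulfine (a thiocarbonyl oxide) to an alkyne. Partner A is `C[C:9](C)=[S+:1][O-:6]`, which bears S1, O6 and C9, and partner B is `[CH:4]#[C:7]c1ncco1`, which bears C4 and C7.

Read the drawings atom by atom. In partner A, C9 carries two methyl groups and is double-bonded to S1, and S1 carries O6, with a formal positive charge on sulfur and a formal negative charge on oxygen. In partner B, C4 is the terminal carbon of the triple bond and bears one hydrogen, while C7 bears the oxazole ring. Two bonds form, C9-C7 and O6-C4. C9-S1 drops to a single bond, and the triple bond between C7 and C4 becomes a double bond. The ring in the product has five atoms: C9, S1, O6, C4 and C7.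

The forecaster reasoned that O6 would carry most of the negative charge and would be the more nucleophilic end. It reasoned that C4 would be easy to reach, and that conjugation of C7 with the oxazole ring would leave C4 relatively poor in electrons. The O6-C4 contact should therefore be the short one at the transition state. The two methyl groups on C9 would get in the way of the flat ring on C7, so that contact should stay long. For the height of the climb, the forecaster judged that an alkyne would be a somewhat poor partner and that a sulfine would be only moderately reactive. The methyl groups on C9 were expected to add to the cost. The forecaster judged that bond formation on the two sides would place the transition state as central.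

The first thing to look at in the calculation is the saddle point, where the two new contacts can be measured directly. On the carbon side, the optimised structure has C9-C7 at 2.46 Å at the transition state. The forecast of 2.30 Å for C9-C7 came out 0.16 Å too short. On the oxygen side, the contact stands as O6-C4 at 1.93 Å. The forecast of 2.05 Å for O6-C4 came out 0.12 Å too long, which counts as a hit. For a yardstick, the path ends with C9-C7 at 1.53 Å at the product end of the path and O6-C4 at 1.34 Å.

A second gauge is the bond order, and the bond orders are of Wiberg's kind, in the IAO basis and the charges are IAO charges, at B3LYP-D3(BJ)/def2-SVP. The two new bonds show a bond order of 0.24 for C9-C7 at the transition state and a bond order of 0.41 for O6-C4. The three bonds already present in the partners show a bond order of 1.36 for C9-S1, a bond order of 2.36 for C7-C4 and a bond order of 1.09 for S1-O6. In terms of progress, C9-C7 has covered 25% of the way to its product bond order, and O6-C4 has covered 36% of the way to its product bond order. On average the two forming bonds stand at 30% of their change in bond order. The blind forecast that the transition state would be central does not hold: the saddle point is early. Along the path the bonds change in one stage.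

Now for what it costs to bring the partners together. Unless something else is named, an energy here is an electronic energy at ωB97M-V/def2-TZVP on geometries from B3LYP-D3(BJ)/def2-SVP in the gas phase, and a barrier is counted from the separated molecules. The electronic distortion energy of partner A at B3LYP-D3(BJ)/def2-SVP in the gas phase, 13.0 kcal/mol, and that of partner B, 12.9 kcal/mol, are about the same. The 13.0 kcal/mol of electronic energy to distort partner A, the 12.9 kcal/mol of electronic energy to distort partner B and the electronic interaction energy of -17.1 kcal/mol between them add up to the barrier of 8.8 kcal/mol in electronic energy above the separated molecules at B3LYP-D3(BJ)/def2-SVP in the gas phase. Once the ring has closed, the balance for the whole step is a reaction energy in electronic energy between the separate, relaxed molecules of the two sides at ωB97M-V/def2-TZVP//B3LYP-D3(BJ)/def2-SVP in the gas phase that comes to -54.4 kcal/mol.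

Solvent is the next question for a chemist choosing a medium. Going from the gas phase to the SMD (solvation model based on density) continuum model of toluene at B3LYP-D3(BJ)/def2-SVP, in electronic energy, raises the barrier, counted from the separated molecules, by 2.3 kcal/mol. Going from the gas phase to the SMD (solvation model based on density) continuum model of acetonitrile at B3LYP-D3(BJ)/def2-SVP, in electronic energy, raises the barrier, counted from the separated molecules, by 4.7 kcal/mol.

The last question is how high the climb stands. Keeping the structures of the saddle point and of the minima on both sides as B3LYP-D3(BJ)/def2-SVP gave them, the barrier in electronic energy above the separated molecules in the gas phase is 8.8 kcal/mol at B3LYP-D3(BJ)/def2-SVP, 8.9 kcal/mol at B3LYP-D3(BJ)/6-31G(d), 13.3 kcal/mol at ωB97X-D/def2-SVP, 22.6 kcal/mol at ωB97X-D/def2-TZVP and 19.7 kcal/mol at ωB97M-V/def2-TZVP. The blind forecast of 18.0 kcal/mol for the barrier in electronic energy above the separated molecules at ωB97M-V/def2-TZVP//B3LYP-D3(BJ)/def2-SVP in the gas phase came out 1.7 kcal/mol too low, which counts as a hit.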